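Methyl groups sit on both ends of the double bond in `C[C:5](C)=[C:7](C)[CH:1](O)[O:4]O>>C[C:5](C)([O:4]O)/[C:7](C)=[CH:1]/O`: two on C5, one on C7. In this step, as in every member of its class, a carbon-oxygen bond forms, a carbon-oxygen bond breaks, a carbon-carbon single bond becomes a double bond and a carbon-carbon double bond becomes a single bond; the members are steps that start from one molecule, all from two public data sets and recomputed here. In the steps of one class the same bonds change and the same ones share an atom; the members have at most 10 non-hydrogen atoms.

What is the reactant? It is an allylic hydroperoxide. C5 and C7 share a double bond, and C7 also holds C1, a carbon with one hydrogen, a hydroxy group and the hydroperoxy group. O4 is the oxygen of that group bound to C1, and its outer oxygen bears a hydrogen.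

Which bonds change? C5-O4 forms, joining O4 to the end of the double bond that holds two methyl groups. C1-O4 breaks. C7-C5 drops to a single bond, and C1-C7 rises to a double bond.

What shape do the reacting atoms take? At the saddle point, C1, C7, C5 and O4 form a ring of four atoms.

What is the product? It is an enol that is also a hydroperoxide. The new double bond joins C7 to C1, which now bears the hydroxy group and a hydrogen, and the new bond at C5 gives that carbon the hydroperoxy group through O4.

Barriers from the minimum at the reactant end of the path, in electronic energy, in the gas phase, on geometries optimised at B3LYP-D3(BJ)/def2-SVP.

55.6 kcal/mol at M06-2X/def2-TZVP, 51.2 kcal/mol at ωB97M-V/def2-TZVP: this step's barrier moves by -4.4 kcal/mol between the two. The 302 steps of its class computed alike show -3.6 kcal/mol in the median for that change, eight of ten between -4.7 kcal/mol and -2.9 kcal/mol: this step lies inside that span. An estimate for a next step of the class computed alike: its barrier at M06-2X/def2-TZVP and the class's median on top, 1.1 kcal/mol either way, for the barrier at ωB97M-V/def2-TZVP; eight of ten or more of the counted steps bear that out. This step's own barriers, 55.6 kcal/mol at M06-2X/def2-TZVP and 51.2 kcal/mol at ωB97M-V/def2-TZVP, differ by 4.4 kcal/mol; adding the median gives 52.0 kcal/mol and leaves 0.8 kcal/mol: within the allowance. This step is itself among the 302 steps counted.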